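The forecaster could see the drawn structures, the list of bonds that change, and the level and medium of the calculation; it could see no energy, no length and no bond order. The reactant is `CC(C)(C)CC[N+](C)(C)[O-]`, written with labels as `CC(C)(C)[CH2:4][CH2:7][N+:9](C)(C)[O-:3]`. A formally positive nitrogen N9 carries two methyl groups, the formally negative oxygen O3 and the methylene carbon C7. C7 is bonded to C4, which bears the hydrogen H4 and a tert-butyl group. The products are the alkene `[CH2:7]=[CH:4]C(C)(C)C` and the hydroxylamine `C[N:9](C)[OH:3]`. Four changes lead from one side to the other. H4-O3 forms. H4-C4 breaks. C7-N9 breaks. C4-C7 rises to a double bond. The reacting atoms O3, N9, C7, C4 and H4 close a ring of five atoms at the transition state.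

From these structures the forecaster reasoned toward a barrier. It reasoned that the cost would lie in stretching the carbon-hydrogen and carbon-nitrogen bonds before the new oxygen-hydrogen bond and the pi bond could repay it. The forecaster thought the oxide oxygen should act as a strong internal base. It reasoned that the nitrogen would leave as part of a neutral molecule, so that the charge separation of the reactant should be relieved along the way. The substituents were expected to matter only slightly. The forecaster thought the tert-butyl group would stabilise the forming alkene a little, and it thought that the same group would add somewhat to the barrier in the arrangement needed for the elimination. The methyl groups on nitrogen were expected to help the carbon-nitrogen bond depart.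

For the geometry, the forecaster pictured a hydrogen caught midway between its two partners. It expected the bond from carbon to this hydrogen to be stretched but still present. The distance from oxygen to the hydrogen should, it thought, already approach that of a lengthened hydroxyl bond. The forecaster reasoned that the carbon-nitrogen bond would be only partly broken, so that the saddle point should be balanced between reactant and product.

Now the geometry of the calculation. At the start it gives H4-C4 at 1.10 Å at the reactant end of the path and C7-N9 at 1.53 Å. The saddle point shows 1.26 Å for H4-O3 and 1.35 Å for H4-C4 and 2.08 Å for C7-N9 at the transition state. How far each bond has come is a matter of bond orders; bond orders are Wiberg bond orders in the IAO basis and charges are IAO charges, at B3LYP-D3(BJ)/def2-SVP. On that scale, H4-O3 has made 51% of its change in bond order at the transition state, and H4-C4 has made 52% of its change in bond order. For the bond to nitrogen, C7-N9 has made 56% of its change in bond order. The calculation also finds C4-C7 with a bond order of 1.38. As for the course of the reaction, the path runs in one stage, and along the path H4-C4 and H4-O3 change together.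

The height of the saddle point remains, and for this energies are given in electronic energy at PBE0-D3(BJ)/def2-TZVP//B3LYP-D3(BJ)/def2-SVP in the gas phase, unless something else is named, and a barrier is counted from the minimum at the reactant end of the path. The calculation gives a barrier of 23.6 kcal/mol in electronic energy above the minimum at the reactant end of the path at PBE0-D3(BJ)/def2-TZVP//B3LYP-D3(BJ)/def2-SVP in the gas phase. Across the whole step it gives a reaction energy of 2.6 kcal/mol in electronic energy between the minima at the two ends of the path at PBE0-D3(BJ)/def2-TZVP//B3LYP-D3(BJ)/def2-SVP in the gas phase.

The guesses can now be taken one at a time. On the energy, the blind forecast of 27.0 kcal/mol for the barrier in electronic energy above the minimum at the reactant end of the path at PBE0-D3(BJ)/def2-TZVP//B3LYP-D3(BJ)/def2-SVP in the gas phase came out 3.4 kcal/mol too high. On the forming bond, the blind forecast of 1.25 Å for H4-O3 at the transition state came out 0.01 Å too short, which counts as a hit. On the breaking bond to hydrogen, the forecast of 1.35 Å for H4-C4 came out exactly right, which counts as a hit. On the place of the saddle point along the path, the blind forecast that the transition state would be central holds: the saddle point is central.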